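`C=CC[N+:4](=[CH2:3])[O-:1].COB(OC)[C:7]#[CH:6]>>C=CC[N:4]1[CH2:3][C:7](B(OC)OC)=[CH:6][O:1]1`

`C1CC1[N+:4](=[CH2:3])[O-:1].COB(OC)[C:7]#[CH:6]>>COB(OC)[C:7]1=[CH:6][O:1][N:4](C2CC2)[CH2:3]1`

Each of the two reactions drawn here, read from left to right, is a 1,3-dipolar cycloaddition of a nitrone to an alkyne.

The allyl member and the cyclopropyl member differ in one group, the substituent on N4: in the allyl member it is an allyl group, joined through its methylene carbon, and in the cyclopropyl member it is a ring of three carbons, joined through one of them. Everything else is shared. Each nitrone has N4 with a formal positive charge, double-bonded to the methylene carbon C3 and single-bonded to O1, which bears a formal negative charge. The partner is a terminal alkyne: C7 bears a boron atom with two methoxy groups, and C6 bears hydrogen. Two bonds form, C3-C7 and O1-C6. C3-N4 drops to a single bond, C7-C6 drops to a double bond, and no bond breaks. The varied group sits on N4, an atom that gains no new bond; N4 is directly bonded to C3 and O1, and O1 is an atom that gains one, as is C3. Each product is a neutral ring of five atoms, running O1, N4, C3, C7, C6, with the boron group on C7. The allyl group, its carbon-carbon double bond untouched, or the cyclopropyl ring stays on N4 in the product.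

One set of geometries, from B3LYP-D3(BJ)/def2-SVP, serves both levels; no lower barrier is named where the two lie within 1.0 kcal/mol; the numbers compared are electronic energies in the gas phase; a barrier means, for both members, the height above the separated molecules. The barriers at B3LYP-D3(BJ)/def2-SVP are 5.2 kcal/mol for the allyl member and 6.6 kcal/mol for the cyclopropyl member; between the two lies a gap of 1.4 kcal/mol, the allyl member being the lower. The allyl member's barrier stands at 10.1 kcal/mol and the cyclopropyl member's at 10.7 kcal/mol at ωB97M-V/def2-TZVP, a gap of 0.6 kcal/mol: too close to call. Set against B3LYP-D3(BJ)/def2-SVP, ωB97M-V/def2-TZVP moves the allyl member's barrier by +4.9 kcal/mol and the cyclopropyl member's by +4.1 kcal/mol; with its sign, as the cyclopropyl member's barrier less the allyl member's, the gap reads +1.4 kcal/mol and then +0.6 kcal/mol: a move of 0.8 kcal/mol. With 258 pairs of 264 reactions of this class counted, barriers move by 4.9 kcal/mol in the median, gaps by 0.5 kcal/mol, each taken without its sign; in eight of ten pairs the gap moves by 1.0 kcal/mol at most; of the 180 pairs whose gap is called at B3LYP-D3(BJ)/def2-SVP, the order is kept at ωB97M-V/def2-TZVP by 148, turned round by 1 and too close to call for 31; the count holds this pair too. If a further pair of this class is in question, the gap at B3LYP-D3(BJ)/def2-SVP carries over to ωB97M-V/def2-TZVP as it is, within 1.0 kcal/mol in eight cases of ten; a barrier by itself moves by 4.9 kcal/mol in the median, at least twice as far as a gap (0.5 kcal/mol); how true either level is lies outside these numbers. The gap of this pair moves by 0.8 kcal/mol, which lies within the 1.0 kcal/mol of eight in ten; the allyl member has the lower barrier at B3LYP-D3(BJ)/def2-SVP; at ωB97M-V/def2-TZVP the two are too close to call.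

How often such an estimate holds was counted on some computed cases of the class; for further cases it may hold less often.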